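How high is the barrier of this step, given that I keep seeing several different numbers for it?

Good question, and the patient way to answer it starts with the drawing: `C[Si](C)(C)/[CH:2]=[CH:7]/[CH:4]=[CH:10]\[CH:6]=[C:1](\F)[CH3:9]>>C[Si](C)(C)[CH2:2]/[CH:7]=[CH:4]\[CH:10]=[CH:6]/[C:1](F)=[CH2:9]`. On the left, H9 sits on C9, a methyl carbon attached to C1, and C1 carries the fluorine. At the other end of the chain, C2 carries the trimethylsilyl group. Between these two ends run C6, C10, C4 and C7, and the chain holds three double bonds: C2-C7, C4-C10 and C1-C6.

As drawn, from left to right, this step is a [1,7]-sigmatropic hydrogen shift.

Read across the arrow, H9-C2 forms and H9-C9 breaks. In the same step C9-C1, C6-C10 and C4-C7 rise to double bonds, and C1-C6, C4-C10 and C7-C2 drop to single bonds.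

From these structures one would expect a facile shift. The forecaster reasoned that the long chain should twist readily to let the hydrogen pass. It expected the silyl group on C2 to ease the barrier slightly by stabilising partial charge at that end. It thought the fluorine on C1 should weaken the H9-C9 bond slightly through polarization. The forecaster reasoned that the step should also cost energy, since the fluoroalkene should lose substitution and the vinylsilane should become an allylsilane.

Now let us put numbers on it, and here your several values come in, because one saddle point can be quoted in several kinds of energy. Unless something else is named, an energy here is an electronic energy at ωB97M-V/def2-TZVP on geometries from B3LYP-D3(BJ)/def2-SVP in the gas phase, and a barrier is counted from the reactant at its lowest located minimum.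

The calculation starts us off with a 29.7 kcal/mol barrier in electronic energy above the reactant at its lowest located minimum at ωB97M-V/def2-TZVP//B3LYP-D3(BJ)/def2-SVP in the gas phase. The blind forecast of 23.0 kcal/mol for the barrier in electronic energy above the reactant at its lowest located minimum at ωB97M-V/def2-TZVP//B3LYP-D3(BJ)/def2-SVP in the gas phase was 6.7 kcal/mol too low.

Now take the kinds of energy in turn. With zero-point energy, the saddle point stands at a 26.9 kcal/mol barrier in electronic energy with zero-point energy above the reactant at its lowest located minimum at ωB97M-V/def2-TZVP//B3LYP-D3(BJ)/def2-SVP in the gas phase. Enthalpy gives a 26.0 kcal/mol barrier in enthalpy above the reactant at its lowest located minimum at ωB97M-V/def2-TZVP//B3LYP-D3(BJ)/def2-SVP in the gas phase. Free energy in the harmonic treatment gives a 28.7 kcal/mol barrier in free energy (harmonic, 1 atm) above the reactant at its lowest located minimum at ωB97M-V/def2-TZVP//B3LYP-D3(BJ)/def2-SVP in the gas phase.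

The soft vibrations can be handled another way. The treatment of low modes after Grimme gives each vibration an entropy between that of a harmonic oscillator and that of a free rotor, closer to the rotor the softer the vibration, while zero-point energy and enthalpy stay harmonic. That treatment yields a 28.2 kcal/mol barrier in free energy (low modes after Grimme, 1 atm) above the reactant at its lowest located minimum at ωB97M-V/def2-TZVP//B3LYP-D3(BJ)/def2-SVP in the gas phase.

The standard state is the last choice to make. The harmonic treatment then gives a 28.7 kcal/mol barrier in free energy (harmonic, 1 M) above the reactant at its lowest located minimum at ωB97M-V/def2-TZVP//B3LYP-D3(BJ)/def2-SVP in the gas phase. The treatment after Grimme gives a 28.2 kcal/mol barrier in free energy (low modes after Grimme, 1 M) above the reactant at its lowest located minimum at ωB97M-V/def2-TZVP//B3LYP-D3(BJ)/def2-SVP in the gas phase.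

Finally, look at where the step leads. The path closes with a reaction energy in electronic energy between the minima at the two ends of the path at ωB97M-V/def2-TZVP//B3LYP-D3(BJ)/def2-SVP in the gas phase that comes to 2.2 kcal/mol. Its minima also show a reaction energy in electronic energy between the minima at the two ends of the path at B3LYP-D3(BJ)/def2-SVP in the gas phase that comes to 2.7 kcal/mol. The two sides have a reaction energy in electronic energy between the separate, relaxed molecules of the two sides at ωB97M-V/def2-TZVP//B3LYP-D3(BJ)/def2-SVP in the gas phase that comes to 2.8 kcal/mol. The blind forecast of 3.0 kcal/mol for the reaction energy in electronic energy between the separate, relaxed molecules of the two sides at ωB97M-V/def2-TZVP//B3LYP-D3(BJ)/def2-SVP in the gas phase was 0.2 kcal/mol too high, which counts as a hit.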